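As drawn, `CC(=O)[N-:1][N+:8](C)=[CH2:6]` has an acetyl group on N1 and a methyl group on N8, and N8 is joined by a double bond to C6, a methylene end. N1 bears the formal negative charge and N8 the formal positive charge. Its partner `CCC[CH:4]=[CH2:9]` is an alkene with a propyl group and a hydrogen on C4, and C9 is its methylene end. The product side holds one neutral molecule, `CCC[C@H:4]1[N:1](C(C)=O)[N:8](C)[CH2:6][CH2:9]1`. The step drawn here, read from left to right, is a 1,3-dipolar cycloaddition of an azomethine imine to an alkene.

The product is a saturated five-membered ring with two adjacent nitrogen atoms. Two bonds form, C6-C9 and N1-C4, and each joins an end of the dipole to an end of the alkene. The propyl-bearing carbon C4 takes N1, and the methylene end C9 takes the methylene end C6. C6-N8 drops to a single bond, and C9-C4 drops to a single bond. None of the drawn connections between atoms is lost. The formal charges on N1 and N8 are gone on the product side. C4 is a stereocentre in the ring, with one configuration drawn, and its neighbours there are N1 and C9.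

A reaction energy is the difference between the separate, relaxed molecules of the two sides; the energies are electronic, in the gas phase; the geometries come from B3LYP-D3(BJ)/def2-SVP and stay the same at both levels. This step's reaction energy is -48.6 kcal/mol at M06-2X/def2-TZVP and -51.0 kcal/mol at ωB97M-V/def2-TZVP; that is a shift of -2.4 kcal/mol. Over 238 counted steps of this class, the same change of level shifts the reaction energy by -2.9 kcal/mol in the median, by -3.4 kcal/mol to -2.3 kcal/mol in eight of ten; this step, one of those counted, lies inside that span. For a further step of this class, take 2.9 kcal/mol off the value at M06-2X/def2-TZVP, and the result estimates its reaction energy at ωB97M-V/def2-TZVP, give or take 0.6 kcal/mol, as far as that span reaches from the median; what the margin covers is the shift's spread among the counted steps, not the error of either level. Worked on this step, -48.6 kcal/mol less 2.9 kcal/mol makes -51.5 kcal/mol, where ωB97M-V/def2-TZVP gives -51.0 kcal/mol, 0.5 kcal/mol away, inside the margin.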